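Let us start with what is on the board, `O=C1CC[N+:4](=[CH2:3])[N-:2]1` and `N#CC[C:5]#[CH:7]`, and simply read off the groups. In the ring molecule we count five ring atoms. N2 bears a formal negative charge and sits beside the carbonyl carbon, while N4 bears a formal positive charge. N4 also carries the methylene end C3 by a double bond outside the ring. In the alkyne, C7 is the terminal carbon and keeps its hydrogen, and C5 carries the cyanomethyl group, a methylene bearing a cyano group.

The two ends C3 and N2 must each find one alkyne carbon, and there are two ways to assign them. We name each way by what the substituted carbon meets. Here is the substituted carbon at carbon path, `O=C1CC[N+:4](=[CH2:3])[N-:2]1.N#CC[C:5]#[CH:7]>>N#CC[C:5]1=[CH:7][N:2]2C(=O)CC[N:4]2[CH2:3]1`, where C3-C5 forms and N2-C7 forms. Here is the substituted carbon at nitrogen path, `O=C1CC[N+:4](=[CH2:3])[N-:2]1.N#CC[C:5]#[CH:7]>>N#CC[C:5]1=[CH:7][CH2:3][N:4]2CCC(=O)[N:2]21`, where C3-C7 forms and N2-C5 forms. On both paths C3-N4 drops to a single bond, and C5-C7 ends as a double bond. Each product, `N#CC[C:5]1=[CH:7][N:2]2C(=O)CC[N:4]2[CH2:3]1` on the one hand and `N#CC[C:5]1=[CH:7][CH2:3][N:4]2CCC(=O)[N:2]12` on the other, holds two five-membered rings that share a nitrogen-nitrogen bond. In the one, the cyanomethyl group stands on a carbon bonded to C3, and in the other on a carbon bonded to N2.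

What should the structures alone lead us to? The forecaster reasoned that C3 would be the reactive end since the carbonyl beside N2 would draw charge away from that nitrogen. The forecaster reasoned that the cyanomethyl group would pull density toward itself through its methylene. The forecaster thought that C7 would then be the better carbon to accept C3, and that this pairing would keep the new carbon-carbon bond away from the cyanomethyl arm. The forecaster expected that the substituted carbon at nitrogen path would have the lower barrier, and it guessed a figure for the gap.

Energies are given in electronic energy at ωB97M-V/def2-TZVP//B3LYP-D3(BJ)/def2-SVP in the gas phase and a barrier is counted from the separated molecules, unless something else is named. As for where the two barriers sit, the blind forecast that the substituted carbon at nitrogen path would have the lower barrier holds: the barrier in electronic energy above the separated molecules at ωB97M-V/def2-TZVP//B3LYP-D3(BJ)/def2-SVP in the gas phase on the substituted carbon at nitrogen path, 6.0 kcal/mol, is lower than that on the substituted carbon at carbon path, 8.0 kcal/mol. The blind forecast of 2.0 kcal/mol for the gap by which the substituted carbon at nitrogen path would lie below the other, both barriers taken in electronic energy above the separated molecules at ωB97M-V/def2-TZVP//B3LYP-D3(BJ)/def2-SVP in the gas phase, came out exactly right, which counts as a hit.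

Now we go back and sketch the partial bonds on each path, and we want a measure for them. By bond order is meant the Wiberg bond order in the IAO basis, at B3LYP-D3(BJ)/def2-SVP. We begin with C3 reaching for C5 and N2 reaching for C7. The optimised structure has lengths of 2.24 Å for C3-C5 and 2.19 Å for N2-C7 at the transition state of the substituted carbon at carbon path. C3-C5 has made 32% of its change in bond order, and N2-C7 has made 27% of its change in bond order. Reading those two bonds side by side, at the transition state of the substituted carbon at carbon path, C3-C5 and N2-C7 are about equally far along.

We wipe those dashes and pair C3 with C7 and N2 with C5. Here the calculation finds lengths of 2.16 Å for C3-C7 and 2.34 Å for N2-C5 at the transition state of the substituted carbon at nitrogen path. C3-C7 has made 35% of its change in bond order, and N2-C5 has made 21% of its change in bond order. Stepping back from the two drawings, the transition state is early in both paths.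

Where do the two saddle points stand against each other? Setting the paths next to each other, the substituted carbon at nitrogen path is favoured over the substituted carbon at carbon path, of the paths computed. The barrier in electronic energy above the separated molecules at ωB97M-V/def2-TZVP//B3LYP-D3(BJ)/def2-SVP in the gas phase of the substituted carbon at carbon path lies 2.0 kcal/mol above that of the substituted carbon at nitrogen path.

Now we look at the product side of the board, where the reaction energy in electronic energy between the separate, relaxed molecules of the two sides at ωB97M-V/def2-TZVP//B3LYP-D3(BJ)/def2-SVP in the gas phase on the substituted carbon at carbon path, -61.2 kcal/mol, is higher than that on the substituted carbon at nitrogen path, -63.2 kcal/mol. For the level on which the geometries rest, the barrier in electronic energy above the separated molecules at B3LYP-D3(BJ)/def2-SVP in the gas phase on the substituted carbon at nitrogen path, 1.2 kcal/mol, is lower than that on the substituted carbon at carbon path, 3.9 kcal/mol.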